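The forecaster's first thought on seeing the structures is of an alkyl shift tied to a proton transfer. Let us put the drawing up so that we can all read it: `C[C:4](C[CH:5]([NH2:1])[CH:2](C)C)=[O:3]>>[H]/[N:1]=[CH:5]/C[C:4](C)([OH:3])[CH:2](C)C`.

We read the reactant `C[C:4](C[CH:5]([NH2:1])[CH:2](C)C)=[O:3]` as drawn. C5 carries the amino nitrogen N1 and the isopropyl carbon C2. One methylene group separates C5 from the ketone carbon C4, which is doubly bonded to O3. H1 sits on N1. In the product `[H]/[N:1]=[CH:5]/C[C:4](C)([OH:3])[CH:2](C)C` the isopropyl carbon is attached to C4, the former H1 is attached to O3, and C5 and N1 share a double bond. So between the two drawings C5-C2 breaks and C2-C4 forms. Likewise N1-H1 breaks and O3-H1 forms. C5-N1 rises to a double bond, and C4-O3 drops to a single bond. The six atoms C2, C5, N1, H1, O3 and C4 make up the ring of the transition state.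

Now the reasoning from the structures alone. The forecaster reasoned that a saturated carbon should be a poor migrating group, because it would have no orbital to stabilise a three-centre array between C5 and C4. It reasoned that the ring should force an awkward geometry on the carbonyl carbon. The forecaster thought that the lone pair on N1 would push into the breaking bond and that the proton transfer would activate the carbonyl. Even with that help, the barrier was expected to be high. For the geometry, the forecaster pictured C5-C2 as stretched and expected N1-H1 to be roughly in the middle of its breaking. The forecaster judged that the exchange of bonds should be close to thermoneutral. From that, and from a cyclic array that it thought of as symmetric, a central transition state was expected.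

We turn to the calculation, geometry before energy. The saddle point shows C2-C4 at 2.16 Å and O3-H1 at 1.79 Å and C5-C2 at 2.55 Å and N1-H1 at 1.04 Å at the transition state. To put these lengths on a common scale we need a convention: by bond order is meant the Wiberg bond order in the IAO basis, by charge the IAO charge, at B3LYP-D3(BJ)/def2-SVP on the data set's geometries. For the two carbon-carbon bonds the calculation gives a C5-C2 bond order of 0.21 at the transition state and a C2-C4 bond order of 0.43. For the two bonds to H1 it gives an N1-H1 bond order of 0.78 and an O3-H1 bond order of 0.11. On the share of the change for the carbon pair: C5-C2 stands at 78% of its change in bond order, and C2-C4 stands at 45% of its change in bond order. On the proton pair: N1-H1 stands at 15% of its change in bond order, and O3-H1 stands at 11% of its change in bond order. Across the ring, on average the four forming and breaking bonds stand at 37% of their change in bond order, and the calculation gives a synchronicity of 0.57 at the transition state. The two bonds that change their multiplicity show a C5-N1 bond order of 1.50 at the transition state and a C4-O3 bond order of 1.48. On the migrating carbon and the carbon that receives it we find a charge of -0.24 e on C2 and a charge of 0.32 e on C4.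

Now how high does this saddle point stand? A word on convention: what follows is electronic energy at B3LYP-D3/TZVP in the gas phase wherever nothing else is named, with each barrier counted from the reactant as the data set optimised it on its own. The energies are the RGD1 data set's own, at B3LYP-D3/TZVP; the set assigned the saddle point to this reaction with a trained classifier and reports no path followed from it at a DFT level; bond orders and charges are ours, at B3LYP-D3(BJ)/def2-SVP on the data set's geometries. For the forward direction the calculation gives a 67.5 kcal/mol barrier in electronic energy at B3LYP-D3/TZVP in the gas phase (above the reactant as the data set optimised it on its own). Between the two sides it gives a reaction energy in electronic energy at B3LYP-D3/TZVP in the gas phase (between the molecules of the two sides, each as the data set optimised it on its own) that comes to 9.4 kcal/mol. At this level the calculation puts the reaction further uphill than the forecaster's guess of close to thermoneutral. For the way back it gives a 58.1 kcal/mol reverse barrier in electronic energy at B3LYP-D3/TZVP in the gas phase (above the product as the data set optimised it on its own).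

That leaves the verdicts, item by item. On the barrier: the blind forecast of 56.0 kcal/mol for the barrier in electronic energy at B3LYP-D3/TZVP in the gas phase (above the reactant as the data set optimised it on its own) came out 11.5 kcal/mol too low. On the breaking carbon-carbon bond: the blind forecast of 2.10 Å for C5-C2 at the transition state came out 0.45 Å too short. On the bond from nitrogen to H1: the forecast of 1.30 Å for N1-H1 came out 0.26 Å too long. On the place of the saddle point between the two sides: the blind forecast that the transition state would be central does not hold: this is an early transition state.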